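How high is the barrier of `O=[S:4]1(=O)[CH2:3][CH:1]=[CH:2][C@@H:8]1c1ccc(C(F)(F)F)cc1>>O=[S:4]=O.FC(F)(F)c1ccc(/[CH:8]=[CH:2]\[CH:1]=[CH2:3])cc1`, and from where and at which level is it counted?

The reactant `O=[S:4]1(=O)[CH2:3][CH:1]=[CH:2][C@@H:8]1c1ccc(C(F)(F)F)cc1` is a five-membered ring with one sulfur atom. S4 carries two oxygen atoms, and its ring neighbours are C3, a methylene end, and C8, which bears an aryl ring with a trifluoromethyl group in the para position. C1 and C2 form the ring double bond. C3-S4 and C8-S4 break, C3-C1 and C2-C8 rise to double bonds, and C1-C2 drops to a single bond. The aryl ring stays on C8 in the diene `C=C/C=C\c1ccc(C(F)(F)F)cc1`, and `O=S=O` leaves as a separate molecule.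

The step drawn here, read from left to right, is a cheletropic loss of sulfur dioxide from a 3-sulfolene to a diene.

From the structures alone one would expect the aryl group on C8 to stabilize the transition state through conjugation, so the barrier should sit below that of the unsubstituted parent. The forecaster judged that the remote trifluoromethyl group would only slightly weaken that conjugation. The reaction should cost electronic energy because two bonds to sulfur would be given up for one pi bond and a relaxed sulfur dioxide. The forecaster thought that the product diene conjugated with the aryl ring should make this cost smaller than in the parent.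

Unless something else is named, an energy here is an electronic energy at ωB97M-V/def2-TZVP on geometries from B3LYP-D3(BJ)/def2-SVP in the gas phase, and a barrier is counted from the reactant at its lowest located minimum. For this step the calculation gives a barrier in electronic energy above the reactant at its lowest located minimum at ωB97M-V/def2-TZVP//B3LYP-D3(BJ)/def2-SVP in the gas phase that comes to 34.7 kcal/mol. The blind forecast of 31.0 kcal/mol for the barrier in electronic energy above the reactant at its lowest located minimum at ωB97M-V/def2-TZVP//B3LYP-D3(BJ)/def2-SVP in the gas phase came out 3.7 kcal/mol too low. The two sides of the step stand apart by a reaction energy of 15.6 kcal/mol in electronic energy between the separate, relaxed molecules of the two sides at ωB97M-V/def2-TZVP//B3LYP-D3(BJ)/def2-SVP in the gas phase. The blind forecast of 8.0 kcal/mol for the reaction energy in electronic energy between the separate, relaxed molecules of the two sides at ωB97M-V/def2-TZVP//B3LYP-D3(BJ)/def2-SVP in the gas phase came out 7.6 kcal/mol too low.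

Next comes the starting point of the count. With a second starting point, the same saddle point has a barrier in electronic energy above the minimum at the reactant end of the path at ωB97M-V/def2-TZVP//B3LYP-D3(BJ)/def2-SVP in the gas phase that comes to 34.0 kcal/mol.

The last question is the level of theory. The barrier in electronic energy above the reactant at its lowest located minimum in the gas phase, always with the saddle point and the minima on both sides as optimised at B3LYP-D3(BJ)/def2-SVP, comes to 19.4 kcal/mol at B3LYP-D3(BJ)/def2-SVP, 22.7 kcal/mol at B3LYP/6-31G(d), 32.5 kcal/mol at PBE0-D3(BJ)/def2-TZVP and 34.7 kcal/mol at ωB97M-V/def2-TZVP. Taking the level of the geometries as the reference, in electronic energy in the gas phase, the change from B3LYP-D3(BJ)/def2-SVP to B3LYP/6-31G(d)//B3LYP-D3(BJ)/def2-SVP raises the barrier, counted from the reactant at its lowest located minimum, by 3.3 kcal/mol. Beside that shift stands a second one: in electronic energy in the gas phase, the change from B3LYP-D3(BJ)/def2-SVP to PBE0-D3(BJ)/def2-TZVP//B3LYP-D3(BJ)/def2-SVP raises the barrier, counted from the reactant at its lowest located minimum, by 13.1 kcal/mol.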